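Student: What should I make of the barrier of this step, `C[CH-:3]/[NH+:2]=[N:8]\O.C[CH2:6]C>>C[CH:3]([NH:2][NH:8]O)[CH:6](C)C`?

Tutor: C3-C6 and N8-H6 are the two bonds to be made, and C6-H6 is the bond to be broken. This step is classed by the bonds that change in it: a carbon-carbon bond forms, a hydrogen-nitrogen bond forms, a carbon-hydrogen bond breaks and a nitrogen-nitrogen double bond becomes a single bond; the other members are steps that start from two molecules, taken from a public data set and computed anew, that share this pattern. The class takes in which changing bonds share an atom and leaves out all else in a structure; in size the members go up to 9 non-hydrogen atoms.

Now the two molecules. One is an open chain of five non-hydrogen atoms: a methyl group, C3, N2, N8 and a hydroxyl group. C3 bears that methyl group, one hydrogen and a formal negative charge. N2 bears one hydrogen and a formal positive charge, and the molecule as a whole is neutral. A double bond joins N2 to N8, and N8 carries the hydroxyl group and bears no hydrogen. The other molecule is propane. Its central carbon is C6, which bears two methyl groups and two hydrogens, and one of these hydrogens is H6. H6 is the atom shared by C6-H6, which breaks, and N8-H6, which forms. C6 is the atom shared by C6-H6 and C3-C6. N2 stands between C3 and N8, so the two new bonds form at the two ends of that stretch of the chain. In the product `C[CH:6](C)[CH:3](C)[NH:2][NH:8]O`, C3 and N2 are uncharged, C3 bears C6, N8 bears the former H6 beside its hydroxyl group, and C6 bears one hydrogen and its two methyl groups.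

Measured from the separated molecules, the two barriers share one level, B3LYP-D3(BJ)/def2-SVP, which also gave geometries and harmonic frequencies; each gas counts as ideal, 1 atm, 298.15 K; in this class two molecules meet at the saddle point. To reach a free energy of activation the electronic barrier is corrected for zero-point energy, for thermal enthalpy and, through minus the temperature times its change, for entropy. In electronic energy the barrier is 41.6 kcal/mol, in free energy 50.9 kcal/mol: this step's correction comes to +9.3 kcal/mol. Taken alone the entropy term amounts to +11.6 kcal/mol; joining two freely moving molecules into one unit at the saddle point trades translation and rotation for vibration. The class is counted over 36 steps: their median correction is +9.2 kcal/mol, and four in five of them fall between +8.4 kcal/mol and +10.7 kcal/mol; the step told here lies inside that range. The rule to carry over: electronic barrier plus 9.2 kcal/mol gives the barrier in free energy, within 1.5 kcal/mol for at least four in five counted steps. The rule's answer for this step is 50.8 kcal/mol, the calculated barrier 50.9 kcal/mol; they part by 0.1 kcal/mol: inside the margin.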